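Student: Which bonds change when this ring gives up its nitrogen atoms, and how far does its barrier depend on the kind of calculation?

Tutor: Start with the groups you can read off the drawing of the step, `CC(C)(C)[C:5]1=[CH:4][CH2:1][N:7]=[N:3][CH2:2]1>>CC(C)(C)[C:5]([CH:4]=[CH2:1])=[CH2:2].[N:7]#[N:3]`. The one substituent is a tert-butyl group, and it stands on C5, a ring carbon that also carries the double bond to C4. Beside C5 lies C4, which bears a single hydrogen. The other neighbour of C5 is C2, a methylene carbon, and C1, the second methylene carbon, is joined to C4. N3 is bonded to C2 and N7 to C1, and the two nitrogen atoms are doubly bonded to each other. The reactant `CC(C)(C)C1=CCN=NC1` is thus a six-membered ring of four carbon atoms and two nitrogen atoms. As drawn, from left to right, this step is a retro-Diels-Alder loss of dinitrogen from a 3,6-dihydropyridazine to a diene.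

Two bonds break, C1-N7 and C2-N3, and these are the two links that hold the nitrogen pair to the carbon skeleton. N3 and N7 leave as dinitrogen, `[N:7]#[N:3]`: N3-N7, a double bond in the ring, is a triple bond in this product, and each nitrogen atom there bears nothing else. In the diene `[CH2:1]=[CH:4][C:5](=[CH2:2])C(C)(C)C`, C1-C4 rises to a double bond and C5-C2 rises to a double bond, each ending in a methylene carbon, and C4-C5 drops to a single bond between them. The tert-butyl group stays on C5 throughout, and all the hydrogen atoms stay on the carbon atoms that bore them.

Geometries from B3LYP-D3(BJ)/def2-SVP; on them electronic energies in the gas phase, barriers from the reactant at its lowest located minimum. At B3LYP/def2-SVP this step's barrier is 11.3 kcal/mol, at B3LYP-D3(BJ)/def2-SVP 11.2 kcal/mol: a move by -0.1 kcal/mol. That move has a median of -0.2 kcal/mol in its class (326 steps computed alike) and runs from -0.8 kcal/mol to +0.4 kcal/mol in eight of ten: this step lies inside that span. The class's median move, -0.2 kcal/mol, is small: what counts on a next step of this class computed alike is the allowance: the barrier at B3LYP/def2-SVP with the median added came within 0.6 kcal/mol of the barrier at B3LYP-D3(BJ)/def2-SVP in eight of ten or more of these steps. This step's own sum, 11.1 kcal/mol, misses its barrier at B3LYP-D3(BJ)/def2-SVP by 0.1 kcal/mol: within the allowance.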